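On the left of `c1cc([C@H:1]2[CH:8]=[CH:4][CH2:11][CH:10]=[CH:6]2)co1>>c1cc(-[c:1]2[cH:8][cH:4][cH:11][cH:10][cH:6]2)co1.[H][H]`, two carbons of one six-membered ring carry the atoms that leave: C1 bears H1 and a furan ring, and C11 bears H11 and one further hydrogen. The step drawn here, read from left to right, is a loss of dihydrogen from a cyclohexa-1,4-diene to an arene. The reactant consists of two rings joined by a single carbon-carbon bond. The furan ring is five-membered, with four carbons and one oxygen, and it is joined to C1 through a carbon that has no bond to the oxygen. None of its atoms carries a label, and it is drawn the same way on both sides of the arrow. The six-membered ring runs C1, C8, C4, C11, C10, C6 and back to C1. It holds two double bonds, C8-C4 and C10-C6. C1 and C11 are its two saturated carbons, with two ring atoms between them on either side. C8, C4, C10 and C6 each bear one hydrogen on both sides of the arrow, and none of these hydrogens is among the named atoms. Two bonds to hydrogen break, H1-C1 and C11-H11, and one new bond forms, H1-H11, which joins a hydrogen from C1 to a hydrogen from C11. Four ring bonds, C1-C8, C1-C6, C4-C11 and C11-C10, are drawn single in the reactant and gain double-bond character. C8-C4 and C10-C6 are drawn double in the reactant and are arene ring bonds in the product. What is new on the right is the arene ring, which bears the furan ring at C1, and a molecule of dihydrogen; C1 now bears no hydrogen, and C11 bears one. Both barriers count from the reactant at its lowest located minimum, at B3LYP-D3(BJ)/def2-SVP in the gas phase, with geometries and harmonic frequencies of that level; in this class one molecule passes through the saddle point. The energy that vibrations keep at absolute zero, the zero-point energy, differs between starting point and saddle point: that difference is added. A correction of -5.0 kcal/mol leads from 44.2 kcal/mol in electronic energy to 39.2 kcal/mol with zero-point energy. 74 reactions counted for the class: a median correction of -4.6 kcal/mol, four in five between -5.0 kcal/mol and -4.4 kcal/mol. For a further reaction of the class: its electronic barrier less 4.6 kcal/mol, margin 0.4 kcal/mol: enough in at least four of five counted reactions. Here: 39.6 kcal/mol with the median correction, 39.2 kcal/mol by the calculation: 0.4 kcal/mol apart, inside the margin.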